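In `CO[C:2](C)=[C:8]=O` the atom C2 bears a methoxy group and a methyl group and is doubly bonded to C8, the central carbon of the cumulated unit, which carries the terminal oxygen. In `C1C[CH:4]=[CH:6]O1` the ring is five-membered; C6 is attached to the ring oxygen, and C4 is attached to a ring methylene. The product `CO[C@@:2]1(C)[C:8](=O)[C@@H:4]2CCO[C@H:6]12` shows what has to happen. C2-C6 forms and C8-C4 forms, so a four-membered ring is fused onto the five-membered one. C2-C8 drops to a single bond and C4-C6 drops to a single bond, while C8 keeps its oxygen as a ketone. How high is the saddle point of this step, and against what is the height counted? How does the number change with the kind of energy and with the level of theory?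

A convention comes before any number: what follows is electronic energy at ωB97M-V/def2-TZVP on geometries from B3LYP-D3(BJ)/def2-SVP in the gas phase wherever nothing else is named, with each barrier counted from the separated molecules. On that footing the calculation finds a barrier of 2.5 kcal/mol in electronic energy above the separated molecules at ωB97M-V/def2-TZVP//B3LYP-D3(BJ)/def2-SVP in the gas phase. The kinds of energy can now be taken in turn. With the vibrational ground state included, the result is a barrier of 4.0 kcal/mol in electronic energy with zero-point energy above the separated molecules at ωB97M-V/def2-TZVP//B3LYP-D3(BJ)/def2-SVP in the gas phase. Thermal terms then lead to a barrier of 3.3 kcal/mol in enthalpy above the separated molecules at ωB97M-V/def2-TZVP//B3LYP-D3(BJ)/def2-SVP in the gas phase. The next kind is the free energy, where the same saddle point has a barrier of 17.3 kcal/mol in free energy (harmonic, 1 atm) above the separated molecules at ωB97M-V/def2-TZVP//B3LYP-D3(BJ)/def2-SVP in the gas phase. For this passage the frequencies say that going from electronic energy to free energy (harmonic, 1 atm) at B3LYP-D3(BJ)/def2-SVP in the gas phase raises the barrier, counted from the separated molecules, by 14.9 kcal/mol. A further choice concerns the soft vibrations. In the treatment after Grimme the entropy of every vibration is placed between that of a harmonic oscillator and that of a free rotor, closer to the rotor the softer the vibration is, while zero-point energy and enthalpy remain harmonic. Applied to this step, it yields a barrier of 17.5 kcal/mol in free energy (low modes after Grimme, 1 atm) above the separated molecules at ωB97M-V/def2-TZVP//B3LYP-D3(BJ)/def2-SVP in the gas phase.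

The level of theory is the second variable, and the geometries stay fixed while it is varied: keeping the structures of the saddle point and of the minima on both sides as B3LYP-D3(BJ)/def2-SVP gave them, the barrier in electronic energy above the separated molecules in the gas phase is -2.9 kcal/mol at B3LYP-D3(BJ)/def2-SVP, 3.6 kcal/mol at B3LYP/6-31G(d), -3.4 kcal/mol at B3LYP-D3(BJ)/6-31G(d), 1.3 kcal/mol at B3LYP-D3(BJ)/def2-TZVP and 2.5 kcal/mol at ωB97M-V/def2-TZVP. Against the level of the geometry itself, going from B3LYP-D3(BJ)/def2-SVP to B3LYP/6-31G(d)//B3LYP-D3(BJ)/def2-SVP, in electronic energy in the gas phase, raises the barrier, counted from the separated molecules, by 6.5 kcal/mol. With the dispersion term kept, going from B3LYP-D3(BJ)/def2-SVP to B3LYP-D3(BJ)/6-31G(d)//B3LYP-D3(BJ)/def2-SVP, in electronic energy in the gas phase, moves the barrier, counted from the separated molecules, by 0.5 kcal/mol, which counts as about the same. For the triple-zeta basis, going from B3LYP-D3(BJ)/def2-SVP to B3LYP-D3(BJ)/def2-TZVP//B3LYP-D3(BJ)/def2-SVP, in electronic energy in the gas phase, raises the barrier, counted from the separated molecules, by 4.2 kcal/mol. What remains is the standard state, and with it the computed value is a barrier of 15.6 kcal/mol in free energy (low modes after Grimme, 1 M) above the separated molecules at ωB97M-V/def2-TZVP//B3LYP-D3(BJ)/def2-SVP in the gas phase.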